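How far can the median of a class stand in for one of its members? The way to find out is to take one reaction, look at its drawing, and then put the class beside it.

What does the drawing say? The reactant `C=C1[CH-:3][C@@H:8](O)[N@@+:2]1(C)O` is a ring of four atoms. It holds the positively charged nitrogen N2, the carbon C8 with its hydroxyl group, the negatively charged carbon C3, and a fourth carbon that bears a methylene group outside the ring. N2 also bears a methyl group and a hydroxyl group. In the product `C=C(/[CH:3]=[CH:8]\O)[N:2](C)O` the ring is gone and both formal charges have disappeared. One bond is lost: N2-C8 breaks. C8-C3, drawn single in the ring, rises to a double bond in the open chain. N2 stays attached to the carbon with the methylene group. At the saddle point the reacting atoms form a ring of four atoms.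

To which set of reactions does this case belong, and over what are the numbers of that set counted?

The class is defined by the bonds that break and change their bond order (N2-C8 breaks, and C8-C3 changes its bond order), by one reactant molecule and by the RGD1 data set, computed anew at B3LYP-D3(BJ)/def2-SVP; nothing else is shared by rule. The numbers of the class are counted over 33 of the reactions of this class from the RGD1 data set that we have computed anew, drawn by lot, each with a path of our own that joins its two ends.

How long is the breaking bond at the saddle points of this set? The count yields a median N2-C8 length of 1.83 Å at the transition states of the class, and beside it stands a 10th-percentile N2-C8 length of 1.73 Å.

What does that say for the ring at hand, before its own saddle point is looked at? For the length, the class card's estimate of 1.83 Å for N2-C8 at the transition state, made without this reaction, came out 0.10 Å too short. The optimised saddle point of this reaction has N2-C8 at 1.93 Å at the transition state. As for its place along the path, the transition state is central.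

Now the energies, and with them a convention that has to be fixed beforehand: the level is ωB97M-V/def2-TZVP//B3LYP-D3(BJ)/def2-SVP in the gas phase and the energies are given in electronic energy, unless something else is named; a barrier is counted from the minimum at the reactant end of the path.

How high are the barriers of the set? The anchor is a median barrier of the class of 10.2 kcal/mol in electronic energy above the minimum at the reactant end of the path. The spread around it is marked by a 10th-percentile barrier of the class of 7.0 kcal/mol and a 90th-percentile barrier of the class of 16.2 kcal/mol. The other end of the path is described by a median reaction energy of the class of -50.7 kcal/mol in electronic energy.

What comes of using the median for this ring opening? For the barrier, the class card's estimate of 10.2 kcal/mol for the barrier in electronic energy above the minimum at the reactant end of the path at ωB97M-V/def2-TZVP//B3LYP-D3(BJ)/def2-SVP in the gas phase, made without this reaction, came out 0.6 kcal/mol too low.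

How does such an estimate do over the reactions that were counted? The test by omission leaves a mean absolute error of 2.7 kcal/mol for the card's own estimate of the barrier in electronic energy (the median of the other members), each member left out in turn.

What does the calculation on this reaction itself find? For the opening of the ring it arrives at a barrier of 10.8 kcal/mol in electronic energy above the minimum at the reactant end of the path at ωB97M-V/def2-TZVP//B3LYP-D3(BJ)/def2-SVP in the gas phase. From the charged ring to the open chain the path ends with a reaction energy of -45.5 kcal/mol in electronic energy between the minima at the two ends of the path at ωB97M-V/def2-TZVP//B3LYP-D3(BJ)/def2-SVP in the gas phase.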